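Start with what is drawn. The diene `C[C:8]1=[CH:6]CC[CH:4]=[CH:1]1` is a six-membered ring that holds both of its double bonds, C8-C6 and C4-C1, joined through C1-C8. A methyl group sits on C8, next to the terminus C6; the other terminus, C4, carries only hydrogen. The partner `[CH2:3]=[O:9]` has nothing on its carbon C3 but hydrogen. In the product `C[C:8]1=[CH:1][C@@H:4]2CC[C@H:6]1[O:9][CH2:3]2` two new bonds have appeared: C4-C3 forms and C6-O9 forms. C1-C8 rises to a double bond, while C4-C1, C8-C6 and C3-O9 each drop to a single bond. The oxygen ends up in a two-atom bridge across the old ring.

The forecaster reasoned that the ring keeps the diene in the shape needed for ring closure, so that no price should be paid for getting there. It thought that the methyl group on C8 feeds electron density into the diene and should help the terminus C6 that bonds to oxygen, though the second point is probably mistaken: a methyl there favours C6 bonding to the carbonyl carbon instead. The forecaster judged the carbonyl partner to be unactivated, and that was expected to keep the climb from being an easy one. For the energy of the reaction, the forecaster argued that two pi bonds are exchanged for two sigma bonds. It reasoned that the carbonyl pi bond given up is itself strong, and that the bridged product should carry some penalty of its own.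

Now to the energies, with the convention stated once: energies are given in electronic energy at ωB97M-V/def2-TZVP//B3LYP-D3(BJ)/def2-SVP in the gas phase, unless something else is named, and a barrier is counted from the separated molecules. For this saddle point the calculation finds a barrier of 21.6 kcal/mol in electronic energy above the separated molecules at ωB97M-V/def2-TZVP//B3LYP-D3(BJ)/def2-SVP in the gas phase. The blind forecast of 22.0 kcal/mol for the barrier in electronic energy above the separated molecules at ωB97M-V/def2-TZVP//B3LYP-D3(BJ)/def2-SVP in the gas phase came out 0.4 kcal/mol too high, which counts as a hit. On the energy balance of the whole step: the blind forecast of -22.0 kcal/mol for the reaction energy in electronic energy between the separate, relaxed molecules of the two sides at ωB97M-V/def2-TZVP//B3LYP-D3(BJ)/def2-SVP in the gas phase came out 3.4 kcal/mol too high.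

The same saddle point can also be counted from another start. The two molecules form a complex on the way in, and from there the result is a barrier of 24.7 kcal/mol in electronic energy above the complex of the two partners at ωB97M-V/def2-TZVP//B3LYP-D3(BJ)/def2-SVP in the gas phase. At the level of the geometry itself, counted from the complex of the two partners the barrier in electronic energy at B3LYP-D3(BJ)/def2-SVP in the gas phase is 5.0 kcal/mol higher than counted from the separated molecules. One caution: in a basis of this size each partner borrows the other's basis functions once the two are close, which lowers the complex and the transition state by a few kcal/mol against the separated molecules (basis-set superposition).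

Next, the method applied to the fixed geometries: with the saddle point and the minima on both sides kept as optimised at B3LYP-D3(BJ)/def2-SVP, the barrier in electronic energy above the separated molecules in the gas phase comes to 15.8 kcal/mol at B3LYP-D3(BJ)/def2-SVP, 18.3 kcal/mol at M06-2X/6-31G(d), 13.8 kcal/mol at PBE0-D3(BJ)/def2-SVP, 22.0 kcal/mol at ωB97X-D/6-311+G(d,p) and 21.6 kcal/mol at ωB97M-V/def2-TZVP. Against the geometry's own level, in electronic energy in the gas phase, the change from B3LYP-D3(BJ)/def2-SVP to ωB97X-D/6-311+G(d,p)//B3LYP-D3(BJ)/def2-SVP raises the barrier, counted from the separated molecules, by 6.2 kcal/mol. In the other direction, in electronic energy in the gas phase, the change from B3LYP-D3(BJ)/def2-SVP to PBE0-D3(BJ)/def2-SVP//B3LYP-D3(BJ)/def2-SVP lowers the barrier, counted from the separated molecules, by 2.0 kcal/mol.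

That leaves the surroundings. For the polar medium, going from the gas phase to the SMD (solvation model based on density) continuum model of acetonitrile at B3LYP-D3(BJ)/def2-SVP, in electronic energy, moves the barrier, counted from the separated molecules, by 0.5 kcal/mol, which counts as about the same. For the unpolar one, going from the gas phase to the SMD (solvation model based on density) continuum model of toluene at B3LYP-D3(BJ)/def2-SVP, in electronic energy, moves the barrier, counted from the separated molecules, by 0.3 kcal/mol, which counts as about the same.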